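What happens to the bonds in `C[C:5](=[O:6])[SiH2:3]c1ccccc1F>>C[C:5][O:6][SiH2:3]c1ccccc1F`, read from left to right?

Si3-O6 has to be made and Si3-C5 has to be broken. The step drawn here, read from left to right, is a 1,2-shift of silicon from carbon to oxygen in an acylsilane.

Start with the molecule on the left, `C[C:5](=[O:6])[SiH2:3]c1ccccc1F`. Its carbonyl carbon is C5, and C5 carries three groups: a methyl group, the oxygen O6 through a double bond, and the silicon atom Si3 through a single bond. O6 is a terminal oxygen, with C5 as its one neighbour. Si3 has four neighbours: C5, two hydrogens and a carbon of a benzene ring. That ring has six carbons, and a fluorine stands on the ring carbon next to the one that carries Si3. The molecule is neutral, and no atom in it is drawn with a formal charge.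

Now take the reacting atoms one bond at a time. Si3-C5 breaks. Si3-O6 forms. C5-O6 drops to a single bond. The methyl group on C5, the two hydrogens on Si3 and the fluorinated ring stand on the same atoms on both sides of the arrow, and none of their bonds is among those that change.

The molecule on the right is `C[C:5][O:6][SiH2:3]c1ccccc1F`. Its new bond is Si3-O6, and O6 now bridges C5 and Si3. C5 now bears two groups, the methyl group and O6, and is a carbene carbon. Si3 now bears O6 in place of C5, beside its two hydrogens and the ring.

B3LYP-D3(BJ)/def2-SVP, gas phase, for energies, geometries and harmonic frequencies alike; in this class one molecule passes through the saddle point, and both barriers count from the reactant at its lowest located minimum. Vibrations keep half a quantum each even at absolute zero: the zero-point energy; its change on the way to the saddle point goes into the barrier. A correction of -1.0 kcal/mol leads from 37.7 kcal/mol in electronic energy to 36.7 kcal/mol with zero-point energy. 81 reactions of the class are counted: their median correction is -0.7 kcal/mol, and four of five run from -1.1 kcal/mol to -0.4 kcal/mol. A margin of 0.4 kcal/mol around the electronic barrier less 0.7 kcal/mol took in at least four in five of these reactions: keep it for a further reaction. Here: 37.0 kcal/mol with the median correction, 36.7 kcal/mol by the calculation: 0.3 kcal/mol apart, inside the margin. B3LYP-D3(BJ)/def2-SVP puts this step's electronic barrier too high: on the same geometries ωB97M-V/def2-TZVP gives 30.3 kcal/mol.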